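Which bonds change in `CC(=O)[C:7]#[N+:3][N-:9]C.CCC[C:2]#[N:4]>>CCC[c:2]1[n:9](C)[n:3][c:7](C(C)=O)[n:4]1`, and what do I allow for on the barrier of a next step like it?

Two bonds have to be made, C7-N4 and N9-C2, and no bond breaks as drawn. As drawn, from left to right, this step is a 1,3-dipolar cycloaddition of a nitrile imine to a nitrile. Take the nitrile imine, `CC(=O)[C:7]#[N+:3][N-:9]C`. It is a chain of three atoms, C7, N3 and N9, with a triple bond C7-N3, a formal positive charge on N3 and a formal negative charge on N9. C7 carries an acetyl group and N9 carries a methyl group. The nitrile, `CCC[C:2]#[N:4]`, is butanenitrile: C2 carries a propyl group and is triple-bonded to N4. The two ends of the chain meet the two atoms of the cyano group, C7 bonding to N4 and N9 bonding to C2. In `CCC[c:2]1[n:9](C)[n:3][c:7](C(C)=O)[n:4]1` these new bonds close a triazole ring of five atoms, and the formal charges are gone. C7-N3 and N4-C2, triple as drawn in the reactants, are now ring bonds. N9 now bears C2 beside its methyl group, and C7 bears N4 beside its acetyl group.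

Both barriers are electronic energies in the gas phase, counted from the separated molecules, on geometries from B3LYP-D3(BJ)/def2-SVP. This step's barrier is 2.6 kcal/mol at B3LYP-D3(BJ)/def2-SVP and 6.7 kcal/mol at B3LYP-D3(BJ)/def2-TZVP: it moves by +4.1 kcal/mol. The 39 steps of its class computed alike show +3.6 kcal/mol in the median for that change, eight of ten between +2.6 kcal/mol and +4.2 kcal/mol: this step lies inside that span. For a next step of this class computed alike, add the class's median to its barrier at B3LYP-D3(BJ)/def2-SVP and allow 1.0 kcal/mol either way for the barrier at B3LYP-D3(BJ)/def2-TZVP: eight of ten or more of the counted steps lay inside. Left as it stands, this step's 2.6 kcal/mol at B3LYP-D3(BJ)/def2-SVP lies 4.1 kcal/mol from its barrier at B3LYP-D3(BJ)/def2-TZVP; the class's median added gives a sum of 6.2 kcal/mol, 0.5 kcal/mol away: within the allowance. This step is itself among the 39 steps counted.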